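`CO[B:3](OC)[CH2:6][C:8]#[C:7]C#N.C[CH:5]=[O:4]`

The reacting atoms B3, O4, C5, C7, C8 and C6 form a ring of six in the reaction `CO[B:3](OC)[CH2:6][C:8]#[C:7]C#N.C[CH:5]=[O:4]>>CO[B:3](OC)[O:4][C@@H:5](C)[C:7](C#N)=[C:8]=[CH2:6]`. The step drawn here, read from left to right, is a propargylboration of an aldehyde, in which the far end of the triple bond takes the carbonyl carbon over a ring of six. Two molecules stand on the left. One of them, `CO[B:3]([CH2:6][C:8]#[C:7]C#N)OC`, is a boron compound: B3 carries two methoxy groups and the methylene carbon C6, and C6 is joined to C8, one end of the triple bond C7-C8. The other end of that triple bond, C7, bears a cyano group. The second molecule, `C[CH:5]=[O:4]`, is acetaldehyde, in which the carbonyl carbon C5 is doubly bonded to O4 and bears a methyl group and a hydrogen. One molecule stands on the right, `[CH2:6]=[C:8]=[C:7](C#N)[C@H:5](C)[O:4][B:3](OC)OC`. Two bonds are new in it: C7-C5 joins the cyano-bearing carbon to the former carbonyl carbon, and B3-O4 joins boron to the former carbonyl oxygen. One bond is gone: C6-B3 breaks, and C6 becomes a methylene end. C8-C6 rises to a double bond, C7-C8 is a double bond in place of a triple bond, and O4-C5 drops to a single bond. C6, C8 and C7 now make up an allene with C8 at its centre. B3 is bound to three oxygen atoms, O4 among them. C5, bonded to both O4 and C7, is a stereocentre, drawn with one configuration. Geometries, harmonic frequencies and energies are all computed at B3LYP-D3(BJ)/def2-SVP in the gas phase; the class is one in which two molecules become one; both reaction energies are differences between the separate, relaxed molecules of the two sides, product side less reactant side. For this step the calculation gives a reaction energy of -42.5 kcal/mol in electronic energy and of -39.4 kcal/mol with zero-point energy: its correction is +3.1 kcal/mol. The correction is a change in zero-point energy, the energy that every vibration keeps even at absolute zero: one molecule made from two has more vibrations than the two had together. For the 22,029 computed steps of whatever class in which two molecules become one, the largest with 28 non-hydrogen atoms, the median correction is +4.5 kcal/mol, four in five from +3.4 kcal/mol to +5.6 kcal/mol; where no class is known, add 4.5 kcal/mol to the electronic reaction energy and keep a margin of 1.1 kcal/mol. That count is mostly of cycloadditions, though, and a whole class of any kind can lie outside its margin. Counting this class alone, 34 steps give a median correction of +3.6 kcal/mol, four in five between +3.1 kcal/mol and +4.2 kcal/mol; this step's own correction lies at the lower end of that range. To estimate the reaction energy with zero-point energy of a further step of this class, add 3.6 kcal/mol to its electronic reaction energy and allow 0.6 kcal/mol, as far as that range reaches from the median; the margins told here describe the correction's spread, not the reaction energy's accuracy. Worked on this step, the rule by the count of molecules gives -38.0 kcal/mol; computed: -39.4 kcal/mol; 1.4 kcal/mol apart, outside the count's margin of 1.1 kcal/mol. By the class's median, -42.5 kcal/mol plus 3.6 kcal/mol, the estimate for this step is -38.9 kcal/mol: a gap of 0.5 kcal/mol to the computed -39.4 kcal/mol, inside the class's margin of 0.6 kcal/mol; on this step the class's rule is the closer of the two.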